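Start with what is drawn. In `[CH2-:5][S@@+:9]([CH2:1][CH3:6])C1OCCO1` the sulfur S9 carries three groups: the negatively charged carbon C5, an ethyl group bound through C1 with H6 on its end carbon C6, and a 1,3-dioxolan-2-yl ring. The reaction as drawn is `C1COC([S@@+:9]([CH2-:5])[CH2:1][CH3:6])O1>>C1COC([S:9][CH3:5])O1.[CH2:1]=[CH2:6]`. In `[CH2-][S@+](CC)C(F)(F)F` a trifluoromethyl group takes the place of that ring, and the reaction becomes `F[C:8](F)(F)[S@+:9]([CH2-:5])[CH2:1][CH3:6]>>F[C:8](F)(F)[S:9][CH3:5].[CH2:1]=[CH2:6]`. In both, H6-C5 forms, H6-C6 breaks, C1-S9 breaks, and C1 and C6 leave as ethylene. The varied group sits directly on S9, an atom that loses a bond.

From these structures one would expect the third group on sulfur to tune both C5 and S9. The forecaster reasoned that the trifluoromethyl group would pull density from sulfur and would settle the negative charge on C5. It expected C5 to be less basic and less eager to take H6. The forecaster judged that the proton transfer would carry the main cost. It reasoned that a better leaving group would help less, since the cleavage of C1-S9 would trail the proton transfer. The forecaster expected the 1,3-dioxolan-2-yl group to withdraw less strongly, so that C5 would stay more basic and H6 would move with less penalty. It concluded that the 1,3-dioxolan-2-yl member would have the lower barrier.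

Energies are given in electronic energy at ωB97M-V/def2-TZVP//B3LYP-D3(BJ)/def2-SVP in the gas phase, unless something else is named, and a barrier is counted from the reactant at its lowest located minimum. The blind forecast that the 1,3-dioxolan-2-yl member would have the lower barrier holds: the barrier in electronic energy above the reactant at its lowest located minimum at ωB97M-V/def2-TZVP//B3LYP-D3(BJ)/def2-SVP in the gas phase for the 1,3-dioxolan-2-yl member, 20.8 kcal/mol, is lower than that for the trifluoromethyl member, 21.9 kcal/mol. As to the size of the difference, the blind forecast of 3.0 kcal/mol for the gap by which the 1,3-dioxolan-2-yl member would lie below the other, both barriers taken in electronic energy above the reactant at its lowest located minimum at ωB97M-V/def2-TZVP//B3LYP-D3(BJ)/def2-SVP in the gas phase, came out 1.9 kcal/mol too large, which counts as a hit. For the pair as a whole, the barrier in electronic energy above the reactant at its lowest located minimum at ωB97M-V/def2-TZVP//B3LYP-D3(BJ)/def2-SVP in the gas phase of the 1,3-dioxolan-2-yl member lies 1.1 kcal/mol below that of the trifluoromethyl member.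

Now the transition states. Charges are IAO charges and bond orders are Wiberg bond orders in the IAO basis, at B3LYP-D3(BJ)/def2-SVP. The transition state is early in both members. The varied group stands on S9, and the bond to look at next is C1-S9. At the transition state of the 1,3-dioxolan-2-yl member, C1-S9 is further along than H6-C5, and C1-S9 is further along than H6-C6 at the transition state of the 1,3-dioxolan-2-yl member. Turning to the other member, at the transition state of the trifluoromethyl member, H6-C5 is less advanced than C1-S9, and C1-S9 is further along than H6-C6 at the transition state of the trifluoromethyl member. The forecaster's guess that the cleavage of C1-S9 would trail the proton transfer does not hold in either member.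

Then comes the hydrogen on its way from carbon to carbon. At the transition state of the 1,3-dioxolan-2-yl member, H6-C6 and H6-C5 are about equally far along, and at the transition state of the trifluoromethyl member, H6-C6 and H6-C5 are about equally far along. Across the pair, the two members are about the same in the share of its change in bond order that H6-C5 has made, the share of its change in bond order that H6-C6 has made, the share of its change in bond order that C1-S9 has made, the charge on H6, the charge on C6, the charge on C1 and the charge on C5, all at the transition state. On the sulfur that carries the varied group, the charge on S9 at the transition state of the 1,3-dioxolan-2-yl member, 0.38 e, is more negative than that at the transition state of the trifluoromethyl member, 0.44 e. At the end of the step, the reaction energy in electronic energy between the separate, relaxed molecules of the two sides at ωB97M-V/def2-TZVP//B3LYP-D3(BJ)/def2-SVP in the gas phase for the trifluoromethyl member, -27.7 kcal/mol, is lower than that for the 1,3-dioxolan-2-yl member, -26.1 kcal/mol. A second pair of barriers closes the comparison: the barrier in electronic energy above the reactant at its lowest located minimum at B3LYP-D3(BJ)/def2-SVP in the gas phase for the trifluoromethyl member, 13.3 kcal/mol, and that for the 1,3-dioxolan-2-yl member, 12.9 kcal/mol, are about the same.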